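`C[CH:1]([CH3:7])[S@@:8](C)=[N:9]C(=O)c1cc(F)cc(F)c1`

As drawn, sulfur S8 carries three groups: a methyl group, an isopropyl group bound through C1, and N9 through a double bond. N9 in turn bears a benzoyl group whose ring holds two fluorine atoms. C1 carries a methyl group and the second methyl carbon C7, and H7 is one of the hydrogens on C7. The reaction as drawn is `C[CH:1]([CH3:7])[S@@:8](C)=[N:9]C(=O)c1cc(F)cc(F)c1>>C[CH:1]=[CH2:7].C[S:8][NH:9]C(=O)c1cc(F)cc(F)c1`. As drawn, from left to right, this step is a syn elimination of a sulfilimine over five centres, the nitrogen taking the beta hydrogen, giving an alkene and a sulfenamide. H7-N9 forms, H7-C7 and C1-S8 break, C7-C1 rises to a double bond, and S8-N9 drops to a single bond. Propene leaves with C1 and C7, while the other product keeps S8, N9 and H7, with the methyl group still on S8 and the acyl group still on N9.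

From these structures N9 would be expected to act as the internal base. The forecaster reasoned that the acyl group and the two fluorine atoms would lower the basicity of N9. It thought that nitrogen would accept a proton less readily than the oxygen of a sulfoxide (probably a mistake, as even an N-acyl sulfilimine is generally the stronger base), and it expected a barrier above the sulfoxide range. The secondary carbon C1 should favour cleavage of C1-S8. In the forecaster's view, weak basicity at N9 should slow the proton transfer. The forecaster concluded that C1-S8 would change before H7-C7. The forecaster judged that the transition state would be central. The path should run in one continuous stage with one saddle and no intermediate.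

Turning to the calculation, energies are given in electronic energy at B3LYP-D3(BJ)/def2-SVP in the gas phase and a barrier is counted from the minimum at the reactant end of the path, unless something else is named. Further, by bond order is meant the Wiberg bond order in the IAO basis. The atoms to watch along the path are H7, C7, N9, C1 and S8. 1% of the way along the stretch of the path in which the bonds change, the electronic energy at B3LYP-D3(BJ)/def2-SVP in the gas phase lies 9.7 kcal/mol above the minimum at the reactant end of the path; H7-N9 measures 2.08 Å (bond order 0.04), H7-C7 measures 1.10 Å (0.91), C1-S8 measures 1.92 Å (0.85).

Where does the transition state lie? The transition state lies at 61% of the stretch of the path in which the bonds change. Around H7 and at C1-S8, 61% of the way along the stretch of the path in which the bonds change, the electronic energy at B3LYP-D3(BJ)/def2-SVP in the gas phase lies 23.2 kcal/mol above the minimum at the reactant end of the path; H7-N9 measures 1.42 Å (bond order 0.35), H7-C7 measures 1.28 Å (0.54), C1-S8 measures 2.46 Å (0.41). Regarding the position of this saddle point, the blind forecast that the transition state would be central holds: the three forming and breaking bonds have made 46% of their change in bond order at the transition state, on average: by that measure (under 40% early, over 60% late) it is central; where it lies on the way, in per cent of the stretch, is another measure.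

How high is the transition state? The calculation gives a barrier of 34.6 kcal/mol at ωB97M-V/def2-TZVP//B3LYP-D3(BJ)/def2-SVP in the gas phase, in electronic energy, above the minimum at the reactant end of the path. Beside it stands a barrier of 23.2 kcal/mol at B3LYP-D3(BJ)/def2-SVP in the gas phase, in electronic energy, above the minimum at the reactant end of the path. The blind forecast of 28.0 kcal/mol for the barrier in electronic energy above the minimum at the reactant end of the path at B3LYP-D3(BJ)/def2-SVP in the gas phase lies 4.8 kcal/mol over the calculated value.

Do the bonds change together or one after the other? Along the path H7-C7 and H7-N9 change together. For C1-S8, the blind forecast that C1-S8 would change before H7-C7 along the path has the numbers leaning in its favour: they put C1-S8 ahead at the transition state, though not by enough on every measure for a firm call. The forecast that the path would run in one stage holds: along the path the bonds change in one stage.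

At 61% of the stretch of the path in which the bonds change, the path is not yet at its end: the energy there lies 29.7 kcal/mol above the minimum at the product end of the path. The step comes with a reaction energy of -6.5 kcal/mol at B3LYP-D3(BJ)/def2-SVP in the gas phase, in electronic energy, between the minima at the two ends of the path.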